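`C1O[C:5](=[O:4])O[CH2:1]1`

The forecaster's first thought was that this step should be severe, a rearrangement that it expected to cost a great deal of energy. The forecaster reasoned that the carbonyl group would give up the stabilising donation from the two ring oxygens. It reasoned that a very small ring would have to be built onto the existing one, and that the hydrogen would have to be handed from carbon to oxygen inside a tight four-centre arrangement. The forecaster mistakenly thought that no group near the reacting atoms could spread charge or otherwise help; the ring oxygens can in fact spread positive charge from C5. The forecaster judged the product to be much less stable than the reactant, and it concluded that the transition state should be late. On that reasoning it expected C1-H1 to be considerably stretched and O4-H1 to be already short at the saddle point. For the barrier it guessed a value above that of ordinary bond-forming steps.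

Now the structures themselves, for my own reference. The reactant is `O=C1OCCO1`, a five-membered ring with a carbonyl group outside it; with labels, `C1O[C:5](=[O:4])O[CH2:1]1`. The product is `[OH:4][C@@:5]12OC[C@@H:1]1O2`, one molecule with two fused rings and a hydroxyl group. Comparing the two drawings: C5-C1 forms, O4-H1 forms, C1-H1 breaks, and O4-C5 drops to a single bond. The reacting atoms C1, H1, O4 and C5 make a ring of four atoms at the transition state.

Geometry next. In the reactant the calculation gives C1-H1 at 1.09 Å in the reactant as the data set optimised it. At the saddle point it gives C5-C1 at 1.67 Å and O4-H1 at 1.28 Å and C1-H1 at 1.66 Å at the transition state. The product picture has C5-C1 at 1.45 Å in the product as the data set optimised it and O4-H1 at 0.96 Å.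

A note on definitions: by bond order is meant the Wiberg bond order in the IAO basis, by charge the IAO charge, at B3LYP-D3(BJ)/def2-SVP on the data set's geometries. On how far each bond has come: C1-H1 stands at 74% of its change in bond order at the transition state, and C5-C1 stands at 43% of its change in bond order. For the new bond to hydrogen, O4-H1 stands at 37% of its change in bond order. The overall measure from the calculation: on average the three forming and breaking bonds stand at 51% of their change in bond order. The carbonyl bond is described by O4-C5 with a bond order of 1.24. For the charge on the hydrogen, the calculation gives 0.16 e on H1 in the reactant as the data set optimised it and 0.36 e on H1 at the transition state.

Now energies, and the convention comes with them: barriers are counted from the reactant as the data set optimised it; unless something else is named they are given in electronic energy with zero-point energy, in the gas phase, at ωB97X-D3/def2-TZVP. The energies at ωB97X-D3/def2-TZVP are those of the data set of Grambow, Pattanaik and Green; the set checked that the motion of the imaginary mode fits the bonds that change and reports no path followed down from the saddle point; bond orders, charges and any energy named at B3LYP-D3(BJ)/def2-SVP are ours, on the data set's geometries. For the forward direction the calculation gives a barrier of 120.8 kcal/mol in electronic energy with zero-point energy at ωB97X-D3/def2-TZVP in the gas phase (above the reactant as the data set optimised it). Between the two sides it gives a reaction energy of 60.1 kcal/mol in electronic energy with zero-point energy at ωB97X-D3/def2-TZVP in the gas phase (between the two sides as the data set optimised them). For the way back it gives a 60.6 kcal/mol reverse barrier in electronic energy with zero-point energy at ωB97X-D3/def2-TZVP in the gas phase (above the product as the data set optimised it).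

Verdicts, item by item. On the height: the blind forecast of 84.0 kcal/mol for the barrier in electronic energy with zero-point energy at ωB97X-D3/def2-TZVP in the gas phase (above the reactant as the data set optimised it) came out 36.8 kcal/mol too low. On the look of the saddle point: the blind forecast that the transition state would be late does not hold: the saddle point is central. On the new bond to hydrogen: the blind forecast of 1.25 Å for O4-H1 at the transition state came out 0.03 Å too short, which counts as a hit. On the bond that breaks: the forecast of 1.48 Å for C1-H1 came out 0.18 Å too short.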